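Four bonds change in `C[C@H:8]1[CH:9]=[C:7](C=O)[O:5]1>>C/[CH:8]=[CH:9]\[C:7](C=O)=[O:5]`: O5-C8, O5-C7, C9-C8 and C7-C9. Left side, `C[C@H:8]1[CH:9]=[C:7](C=O)[O:5]1`: a four-membered ring of O5, C7, C9 and C8, with its one double bond between C7 and C9. Right side, `C/C=C\C(=O)C=O`: an open chain with no ring anywhere.

As drawn, from left to right, this step is a four-electron ring opening of a 2H-oxete.

Atom by atom, then. O5-C8 breaks, and with it the ring opens. O5 starts with two single bonds, one to C7 and one to C8, and ends bonded to C7 alone. O5-C7 rises to a double bond, and C7 is now a ketone carbon. C7-C9 drops to a single bond. C9-C8 rises to a double bond. Note to self on the count: one bond breaks, two go up in order, one goes down in order, and no bond forms between atoms that started out unbonded. The four reacting atoms stay linked in a row, C8 to C9 to C7 to O5.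

Now what sits on them. C8 is the one saturated ring carbon: it bears the methyl group and one hydrogen, and it is drawn as a stereocentre with a defined configuration. On the right that stereocentre is gone: C8 is an alkene carbon, still bearing the methyl group and one hydrogen. C9 bears just one hydrogen on both sides of the arrow. C7 bears the formyl group on the left, in the ring, and keeps it on the right, where the ketone carbonyl at C7 stands directly next to the aldehyde carbonyl. O5 bears nothing else. The formyl group is a bystander in the bond list: its carbon-oxygen double bond is drawn the same on both sides. The new alkene is drawn cis, with the methyl group and the acyl carbon C7 on the same side of it.

Energies are electronic, at B3LYP-D3(BJ)/def2-SVP in the gas phase, counted from the minimum at the reactant end of the path; how far a bond has come means the share made of its change in Wiberg bond order between the path's two ends. 28.8 kcal/mol up to the saddle point, -25.8 kcal/mol from end to end of the path. The saddle point in numbers: O5-C8 2.06 Å (bond order 0.47). The breaking bond has come 53% of its way at the saddle point; the 209 steps of its class computed alike show a median of 48%, eight of ten between 45% and 57%: this step lies inside that span. Halved at the median of their reaction energies, -27.6 kcal/mol, these steps show a median of 48% at the saddle points of the more downhill half and of 50% in the other half: 2 points apart, the more downhill half the less far along, but step by step the tie is weak (a correlation of +0.23 between reaction energy and progress; under +0.50): in this class the two halves do not part clearly; this step is of the less downhill half. Beside two other classes computed alike, from the most downhill on, each with its median reaction energy and the median of how far the bonds have come at its saddle points: 274 steps of the kind a retro-Diels-Alder loss of dinitrogen from a 3,6-dihydropyridazine to a diene: -31.5 kcal/mol, 38%; this step's own class, 209 steps: -27.6 kcal/mol, 48%; 34 steps of the kind a Nazarov cyclisation: -2.8 kcal/mol, 45%. A next step of this step's class has 9 points to allow for around the class's median: eight of ten or more of its steps keep within that.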